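Start with what sits where. In the dipole `CC(C)(C)OC(=O)[CH:4]=[N+:9]=[N-:6]` the carbon C4 carries one hydrogen and the tert-butyl ester group and is bound to N9, which bears the formal positive charge; the terminal N6 bears the negative one. In `CS[CH:3]=[CH2:7]` the methylthio group sits on C3, and C7 is a plain methylene end. The bond C4-C3 forms and the bond N6-C7 forms, giving the ring of `CS[C@H:3]1[C@@H:4](C(=O)OC(C)(C)C)[N:9]=[N:6][CH2:7]1`. C3-C7 and C4-N9 each drop to a single bond. At the saddle point the reacting atoms make a ring of five atoms, with the ester carbonyl group s-trans to the C4-N9 bond.

Before any number, the blind view. The forecaster reasoned that the ester group should make the dipole a good acceptor. It reasoned that the sulfur substituent should make the alkene a good donor. The forecaster judged barriers for such additions to plain alkenes to be moderate, and it expected the sulfur group to bring this one down. For the reaction energy the forecaster expected a strong release from trading pi bonds for two sigma bonds, and it thought that lost conjugation would offset some of it.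

Convention for my own later use: what follows is electronic energy at ωB97M-V/def2-TZVP on geometries from B3LYP-D3(BJ)/def2-SVP in the gas phase wherever nothing else is named, with each barrier counted from the separated molecules. The saddle point then has a barrier in electronic energy above the separated molecules at ωB97M-V/def2-TZVP//B3LYP-D3(BJ)/def2-SVP in the gas phase that comes to 19.5 kcal/mol. The blind forecast of 15.5 kcal/mol for the barrier in electronic energy above the separated molecules at ωB97M-V/def2-TZVP//B3LYP-D3(BJ)/def2-SVP in the gas phase lies 4.0 kcal/mol under the calculated value. The product side comes with a -32.5 kcal/mol reaction energy in electronic energy between the separate, relaxed molecules of the two sides at ωB97M-V/def2-TZVP//B3LYP-D3(BJ)/def2-SVP in the gas phase. On that quantity, the blind forecast of -33.0 kcal/mol for the reaction energy in electronic energy between the separate, relaxed molecules of the two sides at ωB97M-V/def2-TZVP//B3LYP-D3(BJ)/def2-SVP in the gas phase lies 0.5 kcal/mol under the calculated value and counts as a hit.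

Now the kinds of energy, one by one. With vibrations at zero temperature I get a barrier in electronic energy with zero-point energy above the separated molecules at ωB97M-V/def2-TZVP//B3LYP-D3(BJ)/def2-SVP in the gas phase that comes to 21.1 kcal/mol. Next comes a barrier in enthalpy above the separated molecules at ωB97M-V/def2-TZVP//B3LYP-D3(BJ)/def2-SVP in the gas phase that comes to 20.3 kcal/mol. The free energy of activation is the difference in free energy between the transition state and the chosen starting point, thermal and entropic terms included. The harmonic treatment yields a barrier in free energy (harmonic, 1 atm) above the separated molecules at ωB97M-V/def2-TZVP//B3LYP-D3(BJ)/def2-SVP in the gas phase that comes to 34.6 kcal/mol. Treating the low modes differently leaves a barrier in free energy (low modes after Grimme, 1 atm) above the separated molecules at ωB97M-V/def2-TZVP//B3LYP-D3(BJ)/def2-SVP in the gas phase that comes to 35.2 kcal/mol. Changing the standard state, the harmonic number becomes a barrier in free energy (harmonic, 1 M) above the separated molecules at ωB97M-V/def2-TZVP//B3LYP-D3(BJ)/def2-SVP in the gas phase that comes to 32.7 kcal/mol.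

Last question: from where is the count taken? With the other zero, the same saddle point has a barrier in electronic energy above the complex of the two partners at ωB97M-V/def2-TZVP//B3LYP-D3(BJ)/def2-SVP in the gas phase that comes to 25.6 kcal/mol.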